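The bond to be made in `CC(C)(C)[C-:7]([CH:6]=[CH2:5])[N+:4]#[C:9]C>>CC(C)(C)[C:7]1=[CH:6][CH2:5][C:9](C)=[N:4]1` is C9-C5, and as drawn no bond has to break. Along the chain, C6-C5 drops to a single bond, C7-C6 rises to a double bond and N4-C9 drops from a triple to a double bond. The reactant carries a formal negative charge on C7 and a formal positive charge on N4, and the tert-butyl group stands on C7. C5 is the methylene end of the vinyl group, and C9 carries the methyl group and is bonded to N4. The product `CC1=NC(C(C)(C)C)=CC1` is neutral as drawn and holds a five-membered ring with one nitrogen atom. The step drawn here, read from left to right, is a 1,5-electrocyclisation of a C-vinyl nitrile ylide. How high is the saddle point on the way to that ring? Does its height stay put when the kind of energy changes, when the level of theory changes, or when a solvent model enters?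

One convention comes ahead of any number: barriers are counted from the reactant at its lowest located minimum; unless something else is named they are given in electronic energy, in the gas phase, at ωB97M-V/def2-TZVP//B3LYP-D3(BJ)/def2-SVP. The starting point for the step is a barrier in electronic energy above the reactant at its lowest located minimum at ωB97M-V/def2-TZVP//B3LYP-D3(BJ)/def2-SVP in the gas phase that comes to 9.6 kcal/mol. Zero-point energy is the next term, and with it the step has a barrier in electronic energy with zero-point energy above the reactant at its lowest located minimum at ωB97M-V/def2-TZVP//B3LYP-D3(BJ)/def2-SVP in the gas phase that comes to 9.2 kcal/mol. Enthalpy comes next, with a barrier in enthalpy above the reactant at its lowest located minimum at ωB97M-V/def2-TZVP//B3LYP-D3(BJ)/def2-SVP in the gas phase that comes to 8.5 kcal/mol. At the level of the geometry itself, going from electronic energy to enthalpy at B3LYP-D3(BJ)/def2-SVP in the gas phase lowers the barrier, counted from the reactant at its lowest located minimum, by 1.1 kcal/mol. Free energy is the following entry, and the step shows a barrier in free energy (harmonic, 1 atm) above the reactant at its lowest located minimum at ωB97M-V/def2-TZVP//B3LYP-D3(BJ)/def2-SVP in the gas phase that comes to 9.7 kcal/mol. The other treatment of the low modes gives a barrier in free energy (low modes after Grimme, 1 atm) above the reactant at its lowest located minimum at ωB97M-V/def2-TZVP//B3LYP-D3(BJ)/def2-SVP in the gas phase that comes to 9.7 kcal/mol. For a dissolved species the standard state is the reference concentration at which its free energy is quoted, whereas a gas is referred to a reference pressure. On the concentration scale the step has a barrier in free energy (harmonic, 1 M) above the reactant at its lowest located minimum at ωB97M-V/def2-TZVP//B3LYP-D3(BJ)/def2-SVP in the gas phase that comes to 9.7 kcal/mol, and the other treatment of the low modes gives a barrier in free energy (low modes after Grimme, 1 M) above the reactant at its lowest located minimum at ωB97M-V/def2-TZVP//B3LYP-D3(BJ)/def2-SVP in the gas phase that comes to 9.7 kcal/mol.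

What do other levels make of the same structures? With the saddle point and the minima on both sides kept as optimised at B3LYP-D3(BJ)/def2-SVP, the barrier in electronic energy above the reactant at its lowest located minimum in the gas phase comes to 12.1 kcal/mol at B3LYP-D3(BJ)/def2-SVP, 11.7 kcal/mol at B3LYP/6-31G(d), 11.9 kcal/mol at ωB97X-D/def2-SVP, 11.4 kcal/mol at ωB97X-D/def2-TZVP and 9.6 kcal/mol at ωB97M-V/def2-TZVP. Taken one at a time, in electronic energy in the gas phase, the change from B3LYP-D3(BJ)/def2-SVP to B3LYP/6-31G(d)//B3LYP-D3(BJ)/def2-SVP moves the barrier, counted from the reactant at its lowest located minimum, by 0.4 kcal/mol, which counts as about the same. In the next comparison, in electronic energy in the gas phase, the change from B3LYP-D3(BJ)/def2-SVP to ωB97X-D/def2-SVP//B3LYP-D3(BJ)/def2-SVP moves the barrier, counted from the reactant at its lowest located minimum, by 0.2 kcal/mol, which counts as about the same. The third comparison runs the same way: in electronic energy in the gas phase, the change from B3LYP-D3(BJ)/def2-SVP to ωB97X-D/def2-TZVP//B3LYP-D3(BJ)/def2-SVP moves the barrier, counted from the reactant at its lowest located minimum, by 0.7 kcal/mol, which counts as about the same.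

Solvent models come last. For the polar medium, going from the gas phase to a conductor-like polarizable continuum model of acetonitrile at B3LYP-D3(BJ)/def2-SVP, in electronic energy, moves the barrier, counted from the reactant at its lowest located minimum, by 0.3 kcal/mol, which counts as about the same, and going from the gas phase to the SMD (solvation model based on density) continuum model of acetonitrile at B3LYP-D3(BJ)/def2-SVP, in electronic energy, moves the barrier, counted from the reactant at its lowest located minimum, by 0.3 kcal/mol, which counts as about the same. For the other medium, going from the gas phase to a conductor-like polarizable continuum model of toluene at B3LYP-D3(BJ)/def2-SVP, in electronic energy, moves the barrier, counted from the reactant at its lowest located minimum, by 0.2 kcal/mol, which counts as about the same, and going from the gas phase to the SMD (solvation model based on density) continuum model of toluene at B3LYP-D3(BJ)/def2-SVP, in electronic energy, moves the barrier, counted from the reactant at its lowest located minimum, by 0.2 kcal/mol, which counts as about the same.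

The path ends with a reaction energy in electronic energy between the minima at the two ends of the path at B3LYP-D3(BJ)/def2-SVP in the gas phase that comes to -45.0 kcal/mol. The step also has a reaction energy in electronic energy between the minima at the two ends of the path at ωB97M-V/def2-TZVP//B3LYP-D3(BJ)/def2-SVP in the gas phase that comes to -53.7 kcal/mol.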